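`O=[C:7]=[CH:5]Br.C[Si](C)(C)CC[CH:9]=[O:6]`

Bonds to make: C5-C9 forms, joining the end carbon of the ketene to the aldehyde carbon, and C7-O6 forms, joining the central ketene carbon to the aldehyde oxygen. Bonds to break outright: none. C5-C7 drops to a single bond, and C9-O6 drops to a single bond. Full scheme for later reference: `O=[C:7]=[CH:5]Br.C[Si](C)(C)CC[CH:9]=[O:6]>>C[Si](C)(C)CC[C@H:9]1[C@H:5](Br)[C:7](=O)[O:6]1`.

The ketene is `O=[C:7]=[CH:5]Br`. C7 is its central carbon and carries the terminal oxygen. C5 is its end carbon and carries one bromine and one hydrogen, so this ketene has a single substituent, and that substituent is the bromine.

The aldehyde is `C[Si](C)(C)CC[CH:9]=[O:6]`. C9 is the formyl carbon, double-bonded to O6, and it carries one hydrogen and a chain. Two methylene groups lie between C9 and the silicon atom, and the silicon carries three methyl groups, which makes a trimethylsilyl group at the far end of the chain. The methylene carbon beside C9 carries hydrogens and the second methylene group, with no other substituent.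

The product is `C[Si](C)(C)CC[C@H:9]1[C@H:5](Br)[C:7](=O)[O:6]1`. It contains a four-membered ring, and it is a cyclic ester. Going round the ring: C9, C5, C7, O6, and back to C9. C7 is now the ester carbonyl carbon and keeps the terminal oxygen as its carbonyl oxygen, while O6 is the ring oxygen. The bromine stays on C5, which also keeps its hydrogen. C9 keeps its hydrogen and the whole chain, and the trimethylsilyl group stands unchanged at the far end. So the bromine and the chain end up on neighbouring ring carbons. As drawn, C5 and C9 are both stereocentres.

33 reactions that we have computed ourselves make up a card of this reaction's class: each, as drawn, a [2+2] cycloaddition of a ketene with a carbonyl compound to a beta-lactone, each with a path that joins its two ends; all of them pair a monosubstituted ketene with an aliphatic aldehyde, come from parent structures in which the group on the ketene's end carbon and the group on the methylene carbon beside the formyl group are varied, pair no halogen on the ketene's end carbon with a group bound through O, N, S or Se on that methylene carbon, and have 12 to 15 non-hydrogen atoms in all; of this reaction the same holds, and the card was counted without it. A barrier counts from the separated molecules; all energies are electronic, at ωB97M-V/def2-TZVP//B3LYP-D3(BJ)/def2-SVP in the gas phase. From 12.9 kcal/mol to 23.4 kcal/mol run the middle eight tenths of the card's barriers; their median, 19.9 kcal/mol, is what the card estimates for this reaction. With each member left out in turn, the median of the others misses its barrier by 4.0 kcal/mol on the mean and comes within two kcal/mol for 30% of them. This reaction's barrier from the calculation itself is 16.6 kcal/mol. Against the card's middle eight tenths this barrier lies inside the span. At 3.3 kcal/mol too high, the estimate's miss is smaller than the card's mean error of 4.0 kcal/mol. At the saddle point, for C5-C9 the card's middle eight tenths run from 2.22 Å to 2.47 Å; the median of all, 2.37 Å, is the estimate; the calculated length, 2.38 Å, lies 0.01 Å from it; for C7-O6 the card's middle eight tenths run from 1.67 Å to 1.90 Å; the median of all, 1.75 Å, is the estimate; the calculated length, 1.71 Å, lies 0.04 Å from it. Which of the two forming bonds is the longer, the estimate has right: C5-C9. As judged by how far its bonds have changed, the saddle point is early.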